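`CC[n:6]1[n:9][c:7](-c2ncco2)[o:4][c:8]1=O`

Reading the drawing: among the ring atoms that react, N6 carries an ethyl group, C7 carries an oxazole ring, and C8 carries an exocyclic carbonyl oxygen: `CC[n:6]1[n:9][c:7](-c2ncco2)[o:4][c:8]1=O>>CC[N-:6][N+:9]#[C:7]c1ncco1.O=[C:8]=[O:4]`. As drawn, from left to right, this step is a loss of carbon dioxide from a 1,3,4-oxadiazol-2(3H)-one to a nitrile imine.

The left side is one neutral molecule, `CC[n:6]1[n:9][c:7](-c2ncco2)[o:4][c:8]1=O`, built on a five-membered ring of N6, N9, C7, O4 and C8. The oxazole is joined to C7 through its ring carbon between its own nitrogen and oxygen. The right side is two separate molecules, `CC[N-:6][N+:9]#[C:7]c1ncco1` and `O=[C:8]=[O:4]`. The first of these is an open chain running from the ethyl group through N6, N9 and C7 to the oxazole ring. It has a formal minus on N6 and a formal plus on N9, and its net charge is zero. The second has C8 at its centre, with O4 on one side and the old carbonyl oxygen on the other.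

Two bonds break, C7-O4 and N6-C8, and these two cuts open the ring and split it into two pieces. No two atoms that were apart on the left are newly joined on the right. C8-O4 rises to a double bond. C7-N9 is drawn as a triple bond on the right. O4 leaves the ring with C8, while N6 keeps its ethyl group and C7 keeps its oxazole ring.

Throughout this class one molecule becomes two; the two reaction energies told here are taken between the separate, relaxed molecules of the two sides, as the product side's energy less the reactant side's; geometries, harmonic frequencies and energies are all computed at B3LYP-D3(BJ)/def2-SVP in the gas phase; 298.15 K, every species an ideal gas at 1 atm. For this step the calculation gives a reaction energy of 45.2 kcal/mol in electronic energy and of 29.4 kcal/mol in free energy: its correction is -15.8 kcal/mol. The entropy term alone comes to -13.2 kcal/mol: two molecules move and turn freely where one did, and what was vibration is now free motion; the rest of the correction, -2.6 kcal/mol, is zero-point energy and thermal enthalpy. Class aside, over 8,144 computed steps in which one molecule becomes two, none larger than 24 non-hydrogen atoms, the middle one of the corrections is -15.1 kcal/mol; four in five stay between -17.1 kcal/mol and -13.3 kcal/mol; for a step whose class is not counted, that gives: electronic reaction energy less 15.1 kcal/mol, margin 2.0 kcal/mol. That margin comes from the steps counted, most of which lose a small molecule, and does not hold for every class: many steps that split a molecule take off about 18 kcal/mol. The 111 steps counted for this class have their median correction at -16.4 kcal/mol, and four in five of the corrections lie between -16.9 kcal/mol and -15.7 kcal/mol; this step lies inside that range. To estimate the reaction energy in free energy of a further step of this class, take 16.4 kcal/mol off its electronic reaction energy and allow 0.7 kcal/mol, that range's farthest reach from its median; what the margin covers is the correction's spread, not the error of a reaction energy. The coarser rule, worked on this step, gives 30.1 kcal/mol where the calculation has 29.4 kcal/mol: 0.7 kcal/mol apart, inside the coarser rule's margin of 2.0 kcal/mol. The class's rule yields 45.2 kcal/mol less 16.4 kcal/mol, that is 28.8 kcal/mol, and leaves 0.6 kcal/mol to the computed 29.4 kcal/mol: inside the class's margin of 0.7 kcal/mol; the nearer estimate is the class's.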